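The fluoro member: `O=[C:8]=[CH:2]F.COC[CH:1]=[O:4]>>COC[C@H:1]1[C@@H:2](F)[C:8](=O)[O:4]1`. The methyl member: `C[CH:2]=[C:8]=O.COC[CH:1]=[O:4]>>COC[C@H:1]1[C@@H:2](C)[C:8](=O)[O:4]1`. As drawn, from left to right, either reaction is a [2+2] cycloaddition of a ketene with a carbonyl compound to a beta-lactone.

The aldehyde stays the same in both reactions: methoxyacetaldehyde, `COC[CH:1]=[O:4]`, with C1 as its carbonyl carbon and O4 as its carbonyl oxygen. The bond changes stay the same as well. C2-C1 forms and C8-O4 forms, while C2-C8 drops to a single bond and C1-O4 drops to a single bond. The two reactions differ in the ketene. In the fluoro member it is fluoroketene, `O=[C:8]=[CH:2]F`; in the methyl member it is methylketene, `C[CH:2]=[C:8]=O`. In each, C8 carries the ketene oxygen. The changed group is a fluorine atom in one and a methyl group in the other, and it sits directly on C2, an atom that gains a bond. Each product is a four-membered ring of C1, C2, C8 and O4, with a carbonyl at C8, the methoxymethyl chain on C1 and the changed group on C2: `COC[C@@H]1OC(=O)[C@@H]1F` for the fluoro member and `COC[C@@H]1OC(=O)[C@@H]1C` for the methyl member.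

For either member a barrier is the height above the separated molecules; the geometries come from the gas phase for both media; a gap is called only where it is larger than 1.0 kcal/mol; the numbers compared are electronic energies at B3LYP-D3(BJ)/def2-SVP. The fluoro member comes to a barrier of 7.8 kcal/mol in the gas phase, the methyl member to one of 19.1 kcal/mol; the fluoro member's is the lower by 11.3 kcal/mol. In a conductor-like polarizable continuum model of acetonitrile the calculation gives 10.0 kcal/mol for the fluoro member and 20.4 kcal/mol for the methyl member; the fluoro member's is the lower by 10.4 kcal/mol. The change from the gas phase to the conductor-like model of acetonitrile moves the fluoro member's barrier by +2.2 kcal/mol and the methyl member's by +1.3 kcal/mol; taken as the methyl member's barrier less the fluoro member's, the gap is +11.3 kcal/mol in the gas phase and +10.4 kcal/mol in the conductor-like model of acetonitrile, a move of 0.9 kcal/mol. Among 455 counted pairs that 355 reactions of the class form, a barrier's move has a median size of 0.9 kcal/mol, a gap's move one of 0.7 kcal/mol, and eight of ten gaps move by no more than 1.5 kcal/mol; of the 332 pairs whose gap is called in the gas phase, the order in the conductor-like model of acetonitrile is the same in 306, the reverse in 5 and too close to call in 21; the class's count takes in this pair too. Where a further pair of the class comes in, what the gap is in the gas phase serves as the estimate in the conductor-like model of acetonitrile, and eight of ten stay within 1.5 kcal/mol of that; against a gap's 0.7 kcal/mol, a barrier's own median move is 0.9 kcal/mol: more, but not twice as much; these numbers are on the change of medium alone, not on how true the continuum model is. This pair's gap moves by 0.9 kcal/mol, within the allowance of 1.5 kcal/mol; the order of the two holds, with the fluoro member the lower in the gas phase as in the conductor-like model of acetonitrile.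

How often such an estimate holds was counted on some computed cases of the class; for further cases it may hold less often.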